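Which bonds change in the step `C/[C:7](C1CCCC1)=[S+:2]\[O-:6].FC(F)(F)[C:9]#[CH:3]>>C[C@:7]1(C2CCCC2)[S:2][O:6][C:9](C(F)(F)F)=[CH:3]1`, and how high is its barrier?

The bonds change in a ring of five reacting atoms at the saddle point, running C7, S2, O6, C9, C3 and back to C7. As drawn, from left to right, this step is a 1,3-dipolar cycloaddition of a sulfine (a thiocarbonyl oxide) to an alkyne.

The sulfine supplies the chain C7, S2, O6. C7 carries a methyl group and a cyclopentyl group and is double-bonded to S2. S2 carries a positive formal charge and a single bond to O6, and O6 carries a negative formal charge and has no other bond. The alkyne supplies the two carbons C9 and C3, joined by a triple bond. C9 carries a trifluoromethyl group, and C3 is the terminal carbon, with one hydrogen.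

The drawing fixes how the two molecules pair: C7 meets C3, the carbon with the hydrogen, and O6 meets C9, the carbon with the trifluoromethyl group. Two bonds form in this step, C7-C3 and O6-C9. C7-S2 drops to a single bond. C3-C9, a triple bond in the alkyne, is a double bond in the product. S2-O6 is drawn as a single bond on both sides of the arrow.

The product is a five-membered ring holding one sulfur, one oxygen and three carbons, with no formal charges left: C7 is a stereocentre with the methyl group, the cyclopentyl group, S2 and C3 as its four neighbours, and the carbon-carbon double bond of the ring lies between C3, with its hydrogen, and C9, with its trifluoromethyl group.

Counted from the separated molecules; in this class two molecules meet at the saddle point; all at B3LYP-D3(BJ)/def2-SVP in the gas phase, the geometries and harmonic frequencies too. Zero-point energy is what a molecule's vibrations keep at absolute zero; a barrier takes in its change from starting point to saddle point. 11.6 kcal/mol in electronic energy, 12.6 kcal/mol with zero-point energy: a correction of +1.0 kcal/mol. Four in five of 615 counted reactions of the class show a correction from +0.7 kcal/mol to +1.3 kcal/mol, median +1.0 kcal/mol. Among these reactions a correction of +1.0 kcal/mol brought the electronic barrier to the one with zero-point energy, within a margin of 0.3 kcal/mol, in at least four cases in five. For this reaction the sum is 12.6 kcal/mol, the computed barrier 12.6 kcal/mol: a gap of 0.0 kcal/mol, inside the margin. The def2-SVP basis is too small for the bonds of oxidised sulfur. This step's electronic barrier is better taken from ωB97M-V/def2-TZVP, which on the same geometries gives 21.2 kcal/mol.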